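The question: what happens to the bonds in the step `C1CC1/[CH:4]=[CH:5]/[CH2:9][O:1][CH:8]=[CH2:7]>>C1CC1[C@@H:4]([CH2:7][CH:8]=[O:1])[CH:5]=[CH2:9]`, and how high is its barrier?

At the saddle point the reacting atoms C4, C5, C9, O1, C8 and C7 form a ring of six atoms, and the shape of that ring is a chair. In the reactant `[CH2:7]=[CH:8][O:1][CH2:9]/[CH:5]=[CH:4]/C1CC1` the same atoms stand in an open chain. C4 and C5 share a double bond, C5 is bonded to the methylene carbon C9, C9 is bonded to the ether oxygen O1, and O1 is bonded to C8. C8 and C7 share a second double bond, with C7 as a terminal methylene carbon. The chain ends C4 and C7 are unbonded in the reactant. C4 also carries one hydrogen and a cyclopropane ring of three carbons, which keeps all its bonds in the product.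

C7-C4 forms, and this new bond joins the two chain ends. O1-C9 breaks, so the chain is cut into the fragment C4, C5, C9 and the fragment C7, C8, O1, now linked through the new bond. In the first fragment C5-C4 drops to a single bond and C9-C5 rises to a double bond. In the second C7-C8 drops to a single bond and C8-O1 rises to a double bond, which turns the ether oxygen into an aldehyde oxygen. One bond forms, one breaks and four change their order, all in the same step. The product is `[CH2:9]=[CH:5][C@H:4]([CH2:7][CH:8]=[O:1])C1CC1`, an isomer of the reactant. In it C4 carries a hydrogen, the cyclopropane ring, the vinyl group made of C5 and C9, and the chain through C7 to the aldehyde carbon C8.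

No structure was relaxed in a solvent: each number there rests on single points at the gas-phase geometries and is set against the gas phase; energies are electronic, at B3LYP-D3(BJ)/def2-SVP, the barrier counted from the minimum at the reactant end of the path; 0.5 kcal/mol or less counts as about the same. The calculation gives the step a barrier of 26.3 kcal/mol in the gas phase. In the conductor-like model acetonitrile lowers the barrier by 1.2 kcal/mol and toluene lowers it by 0.6 kcal/mol. In SMD acetonitrile lowers the barrier by 0.6 kcal/mol and toluene lowers it by 0.3 kcal/mol: the second counts as about the same as in the gas phase. The two continuum models part most for acetonitrile: SMD gives a barrier 0.6 kcal/mol higher than the conductor-like model. By charge is meant the IAO charge. The labelled atoms are, as drawn, the chain atoms C4, C5, C9, O1, C8 and C7: at them C7-C4 forms, O1-C9 breaks, C8-O1 rises to a double bond, C9-C5 rises to a double bond, C7-C8 drops to a single bond and C5-C4 drops to a single bond. The labelled atoms bear 0.16 e more charge, whatever its sign, at the transition state than at the reactant end of the path. In every 100 steps computed alike whose labelled atoms bear over 0.10 e more charge, signs aside, at the transition state, acetonitrile in the conductor-like model lowers the barrier in 64, raises it in 16 and leaves it about the same in 20: this step belongs to the 64 with the lower barrier; in SMD acetonitrile lowers this step's barrier.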